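`c1cc([C+]([CH:9]=[CH2:6])[CH:7]=[CH2:8])co1>>c1cc(C2=[CH:7][CH2:8][CH2:6][CH+:9]2)co1`

`Fc1ccc([C+]([CH:9]=[CH2:6])[CH:7]=[CH2:8])cc1>>Fc1ccc(C2=[CH:7][CH2:8][CH2:6][CH+:9]2)cc1`

As drawn, from left to right, either reaction is a 4 pi electrocyclic ring closure of a pentadienyl cation.

One group separates the two structures: the ring on the central carbon of the cation is a 3-furyl group in the 3-furyl member and a 4-fluorophenyl group in the 4-fluorophenyl member. The 3-furyl group is a five-membered ring containing one oxygen atom. The 4-fluorophenyl group is a benzene ring with fluorine opposite the point of attachment. Everything else in the drawings is the same. Each starting molecule has a chain of five carbons with the positive charge drawn on the middle one, and that carbon carries the ring as well. On one side of it stand C9 and the end carbon C6, joined by a double bond; on the other stand C7 and the end carbon C8, also joined by a double bond. In both members the end carbons link up: C6-C8 forms. C6-C9 drops to a single bond, and C7-C8 drops to a single bond. The central carbon is bonded to C7 and C9 and lies two bonds from C6 and from C8, which places the changed group further off from the new bond. Each product is a five-membered carbon ring. It keeps the group on the former central carbon, with a double bond drawn from that carbon to C7 and the positive charge drawn on C9.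

The geometries come from the gas phase for both media; the zero of both barriers is the reactant at its lowest located minimum; all barriers here are electronic energies from one level, B3LYP-D3(BJ)/def2-SVP; gaps of 1.0 kcal/mol or less are left uncalled.

The barriers in the gas phase are 16.1 kcal/mol for the 3-furyl member and 14.9 kcal/mol for the 4-fluorophenyl member; the 4-fluorophenyl member's is the lower by 1.2 kcal/mol.

The 3-furyl member's barrier stands at 14.2 kcal/mol and the 4-fluorophenyl member's at 12.5 kcal/mol in a conductor-like polarizable continuum model of toluene, a gap of 1.7 kcal/mol with the 4-fluorophenyl member as the lower.

From the gas phase to the conductor-like model of toluene the 3-furyl member's barrier moves by -1.9 kcal/mol and the 4-fluorophenyl member's by -2.4 kcal/mol; the gap, the 4-fluorophenyl member's barrier less the 3-furyl member's, goes from -1.2 kcal/mol to -1.7 kcal/mol: a move of 0.5 kcal/mol.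

Taking the counted pairs of the class together, 72 pairs of 38 reactions, the sizes of the moves have these medians: 1.9 kcal/mol for a barrier, 0.6 kcal/mol for a gap; for eight of ten gaps the move is 1.1 kcal/mol or less; 61 of the pairs have a gap that is called in the gas phase: in the conductor-like model of toluene the order is kept in 59 of these, turned round in none and too close to call in 2; the class's count takes in this pair too.

As for a further pair of this class, the gap in the gas phase stands for the gap in the conductor-like model of toluene, give or take 1.1 kcal/mol in eight cases of ten; a barrier by itself moves by 1.9 kcal/mol in the median, at least twice as far as a gap (0.6 kcal/mol); what is counted is what the change of medium does to a pair's gap, not the error of the continuum model.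

This pair's gap moves by 0.5 kcal/mol, within the allowance of 1.1 kcal/mol; the order of the two holds, with the 4-fluorophenyl member the lower in the gas phase as in the conductor-like model of toluene.

How often such an estimate holds was counted on some computed cases of the class; for further cases it may hold less often.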